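What does this step make of its two molecules, which bonds are new and which are gone, and what stands at the reacting atoms?

On the left of `C/[N+:8]([CH2-:6])=[CH:5]/[C:9](C)=O.C[Se][CH:2]=[CH2:1]>>C[Se][C@H:2]1[C@@H:5]([C:9](C)=O)[N:8](C)[CH2:6][CH2:1]1`, an acetyl group sits on C5 of the ylide and a methylseleno group sits on C2 of the alkene. As drawn, from left to right, this step is a 1,3-dipolar cycloaddition of an azomethine ylide to an alkene.

The ylide has a chain of three atoms: C5, N8 and C6. N8 bears a methyl group and a formal positive charge and is double-bonded to C5, which also carries one hydrogen. C6 is a methylene end with a formal negative charge. The alkene is a vinyl group on selenium: C2 carries one hydrogen and the selenium atom, and C1 is a methylene end. The product on the right is a neutral five-membered ring of C2, C5, N8, C6 and C1. Two bonds form: C5-C2 joins the acetyl-bearing carbon to the selenium-bearing carbon, and C6-C1 joins the two methylene ends. C2-C1 drops to a single bond. In the product N8 is joined to C5 by a single bond, and neither N8 nor C6 bears a formal charge. C2 and C5 are neighbouring stereocentres in the ring, each drawn with a defined configuration.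

Each reaction energy is taken between the separate, relaxed molecules of the two sides; the comparison is of electronic energies in the gas phase; both levels are run on one set of geometries, from B3LYP-D3(BJ)/def2-SVP. This step's reaction energy is -40.7 kcal/mol at B3LYP/def2-SVP and -51.4 kcal/mol at B3LYP-D3(BJ)/def2-SVP, a shift of -10.7 kcal/mol. For this class (449 counted steps), shifts run from -9.3 kcal/mol to -6.5 kcal/mol in eight cases of ten, with a median of -8.0 kcal/mol; this step, one of those counted, lies under that span. For a further step in this class, the reaction energy at B3LYP-D3(BJ)/def2-SVP is estimated as the one at B3LYP/def2-SVP less 8.0 kcal/mol; the margin is 1.5 kcal/mol, as far as that span reaches from the median; it is the shift's spread that the margin measures: how near either level comes to the true value is another matter. This step by the rule: -40.7 kcal/mol less 8.0 kcal/mol comes to -48.7 kcal/mol, where B3LYP-D3(BJ)/def2-SVP gives -51.4 kcal/mol, 2.7 kcal/mol away, outside the margin.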